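A dimethylamino group and a cyano group stand next to the reacting carbons in `CN(C)[C@@H]1[C@@H](C#N)[C@@H:5]2[CH:2]=[CH:4][C@H:3]1[N:1]=[N:7]2>>CN(C)[C@@H]1[C@@H](C#N)[CH:5]=[CH:2][CH:4]=[CH:3]1.[N:1]#[N:7]`: the dimethylamino group sits on the ring carbon bonded to C3, the cyano group on the ring carbon bonded to C5. As drawn, from left to right, this step is a retro-Diels-Alder loss of dinitrogen from the bicyclic adduct of an azine and an alkene. The reactant `CN(C)[C@@H]1[C@@H](C#N)[C@@H:5]2[CH:2]=[CH:4][C@H:3]1[N:1]=[N:7]2` is a bicycle with C3 and C5 as bridgeheads, each carrying one hydrogen, and three bridges of two atoms between them: N1 and N7, joined by a double bond; C4 and C2, joined by a double bond; and the two substituted carbons, joined by a single bond. C3 carries N1 and C5 carries N7, and each of these carbon-nitrogen bonds is single. The product side holds two molecules: the ring `CN(C)[C@H]1[CH:3]=[CH:4][CH:2]=[CH:5][C@@H]1C#N`, six carbon atoms with the substituents on adjacent carbons, and dinitrogen, `[N:1]#[N:7]`, made of N1 and N7. C3-N1 and N7-C5 break, and no new bond joins two atoms that were apart in the reactant. C3-C4 and C5-C2 each rise to a double bond, C2-C4 drops to a single bond, and N1-N7 rises to a triple bond. Reaction energies are differences between the separate, relaxed molecules of the two sides; one set of geometries, optimised at B3LYP-D3(BJ)/def2-SVP, serves both levels; electronic energies in the gas phase are used throughout. From B3LYP-D3(BJ)/def2-SVP to B3LYP-D3(BJ)/def2-TZVP this step's reaction energy goes from -35.3 kcal/mol to -41.5 kcal/mol, a shift of -6.2 kcal/mol. Among the 538 steps counted for this class, the same change of level shifts the reaction energy by -5.9 kcal/mol in the median, by -6.4 kcal/mol to -5.3 kcal/mol in eight of ten; among those counted, this step lies inside that span. On a further step of the class, the class's rule gives its reaction energy at B3LYP-D3(BJ)/def2-TZVP as the one at B3LYP-D3(BJ)/def2-SVP less 5.9 kcal/mol, usually to within 0.6 kcal/mol, that span's farthest reach from its median; the margin tells how well the one level can stand in for the other in this class, not how accurate either is. This step by the rule: -35.3 kcal/mol less 5.9 kcal/mol comes to -41.2 kcal/mol, against -41.5 kcal/mol at B3LYP-D3(BJ)/def2-TZVP; the difference, 0.3 kcal/mol, is inside the margin.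

How often such an estimate holds was counted on some computed cases of the class; for further cases it may hold less often.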